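`[CH:1]#[N+:2][O-:4].COC[C:5](C(=O)OC)=[CH2:6]>>COC[C@@:5]1(C(=O)OC)[O:4][N:2]=[CH:1][CH2:6]1`

`FC(F)(F)[C:1]#[N+:2][O-:4].COC[C:5](C(=O)OC)=[CH2:6]>>COC[C@:5]1(C(=O)OC)[O:4][N:2]=[C:1](C(F)(F)F)[CH2:6]1`

The two reactions drawn here belong to one class: read from left to right, each is a 1,3-dipolar cycloaddition of a nitrile oxide to an alkene.

Both the hydrogen member and the trifluoromethyl member use one and the same alkene. Its methylene end is C6, joined by a double bond to C5, and C5 carries a methyl ester group and a methoxymethyl group. The other molecule in each reaction is a nitrile oxide, a chain of C1, N2 and O4: C1 is triply bonded to N2, N2 carries a formal positive charge, and O4, singly bonded to N2, carries a formal negative charge. Two bonds form in each reaction: C1-C6 joins the carbon end of the nitrile oxide to the methylene end of the alkene, and O4-C5 joins its oxygen to the substituted alkene carbon. As drawn, no bond breaks. C6-C5 drops to a single bond, and C1-N2, triple in the nitrile oxide, is drawn double in the product. The one group that is changed sits on C1, directly on an atom that gains a bond: a hydrogen atom in the hydrogen member, a trifluoromethyl group in the trifluoromethyl member. Each product is an isoxazoline, an uncharged ring of five atoms running O4, N2, C1, C6, C5. In this ring C6 is a methylene carbon, and C5, bonded to O4, is a stereocentre that keeps the ester and methoxymethyl groups.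

The zero of both barriers is the separated molecules; electronic energy and the gas phase apply to every barrier here; no lower barrier is named where the two lie within 1.0 kcal/mol; each structure is the one optimised at B3LYP-D3(BJ)/def2-SVP, whatever the level of its energy. At B3LYP-D3(BJ)/def2-SVP the barrier is 7.3 kcal/mol for the hydrogen member and 2.8 kcal/mol for the trifluoromethyl member: the two lie 4.5 kcal/mol apart, and the trifluoromethyl member has the lower barrier. The hydrogen member comes to a barrier of 9.8 kcal/mol at B3LYP-D3(BJ)/def2-TZVP, the trifluoromethyl member to one of 6.2 kcal/mol, a gap of 3.6 kcal/mol with the trifluoromethyl member as the lower. Going from B3LYP-D3(BJ)/def2-SVP to B3LYP-D3(BJ)/def2-TZVP, the barrier of the hydrogen member moves by +2.5 kcal/mol, that of the trifluoromethyl member by +3.4 kcal/mol; the gap, the trifluoromethyl member's barrier less the hydrogen member's, goes from -4.5 kcal/mol to -3.6 kcal/mol: a move of 0.9 kcal/mol. Taking the counted pairs of the class together, 781 pairs of 884 reactions, a gap moves by 0.3 kcal/mol in the median where a barrier moves by 2.8 kcal/mol (sizes alone), and by 0.7 kcal/mol or less in eight pairs of ten; of the 445 pairs whose gap is called at B3LYP-D3(BJ)/def2-SVP, the order at B3LYP-D3(BJ)/def2-TZVP is the same in 378, the reverse in none and too close to call in 67; this pair is among those counted. With a further pair of the class in view, take the gap at B3LYP-D3(BJ)/def2-SVP as the estimate of the gap at B3LYP-D3(BJ)/def2-TZVP, usually to within 0.7 kcal/mol; a barrier by itself moves by 2.8 kcal/mol in the median, at least twice as far as a gap (0.3 kcal/mol); how true either level is lies outside these numbers. With 0.9 kcal/mol, the move of this pair's gap lies beyond the allowance of 0.7 kcal/mol; and the order stands: the lower barrier is the trifluoromethyl member's at B3LYP-D3(BJ)/def2-SVP and at B3LYP-D3(BJ)/def2-TZVP.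

How often such an estimate holds was counted on some computed cases of the class; for further cases it may hold less often.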